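The bonds to be made and broken are three, read from `C[C:3]#[CH:4].C1COC([S:8][OH:7])O1>>C[C:3](=[CH2:4])[S@:8](C1OCCO1)=[O:7]`: O7-H7 breaks as H7 leaves the oxygen, C4-H7 forms as that hydrogen arrives at the terminal carbon of the triple bond, and C3-S8 forms at the neighbouring carbon. One partner is propyne, with C3 and C4 as the two carbons of its triple bond; C3 bears a methyl group and C4 bears one hydrogen. The other partner is a sulfenic acid. Its sulfur, S8, is singly bonded to O7, which carries H7, and to a carbon of a dioxolane ring. That ring has five members, two oxygens and three carbons, and the carbon attached to the sulfur lies between the two oxygens. In the product C3 and C4 are joined by a double bond, and C4 is a methylene end that holds the former H7. C3 holds S8, which is now the stereocentre of a sulfoxide, with O7 drawn doubly bonded to it.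

The numbers of 37 reactions of our own computing, each, as drawn, a syn addition of a sulfenic acid to an alkyne over five centres, giving the vinyl sulfoxide, stand together on a card (a summary in numbers, counted over reactions of one class) of this reaction's class; all of them pair ethyne with a sulfenic acid, or a terminal alkyne with methanesulfenic acid or another sulfenic acid; their size: 10 to 16 non-hydrogen atoms in all. From member to member of the card the group on the triple bond and the group on the sulfur of a sulfenic acid change. Energies are electronic energies at ωB97M-V/def2-TZVP//B3LYP-D3(BJ)/def2-SVP in the gas phase; a barrier counts from the separated molecules. The card's barriers: median 13.1 kcal/mol; eight in ten from 11.6 kcal/mol to 16.1 kcal/mol. Estimating each member by the median of all the others gives a mean absolute error of 1.6 kcal/mol, and 73% of the members come out within two kcal/mol. The other members' median gives this reaction 13.0 kcal/mol. For this reaction the calculation gives a barrier of 15.0 kcal/mol. Held against the range that eight in ten of the card's barriers fill, this barrier lies inside it. Estimate and calculation lie 2.0 kcal/mol apart, the estimate too low; on the mean the card errs by 1.6 kcal/mol, so this miss is about as large. At the saddle point, for C4-H7 eight of ten of the card's reactions have 1.38 Å to 1.49 Å, the card estimates 1.44 Å, and the calculation gives 1.42 Å; for C3-S8 eight of ten of the card's reactions have 2.36 Å to 2.46 Å, the card estimates 2.39 Å, and the calculation gives 2.40 Å; for O7-H7 eight of ten of the card's reactions have 1.13 Å to 1.21 Å, the card estimates 1.17 Å, and the calculation gives 1.18 Å.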